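For the step `Fc1ccccc1[C:3]#[N+:7][S-:4].C/[CH:2]=[CH:6]\C=O>>C[C@@H:2]1[C:3](c2ccccc2F)=[N:7][S:4][C@@H:6]1C=O`, which bonds have to be made and which change, and how far does the barrier of this step depend on the kind of calculation?

Two new bonds have to be made, C3-C2 and S4-C6. Two bonds change in order: C3-N7 drops to a double bond and C2-C6 drops to a single bond. The step drawn here, read from left to right, is a 1,3-dipolar cycloaddition of a nitrile sulfide to an alkene.

In the nitrile sulfide `Fc1ccccc1[C:3]#[N+:7][S-:4]`, C3 is triply bonded to N7, and N7 is singly bonded to S4. As drawn, N7 carries a formal positive charge and S4 a formal negative charge. C3 also bears a phenyl ring with a fluorine on the ring carbon next to the point of attachment. The alkene `C/[CH:2]=[CH:6]\C=O` has its double bond between C2 and C6. C2 carries a methyl group and one hydrogen; C6 carries an aldehyde group and one hydrogen. As drawn, the methyl and aldehyde groups stand cis across that double bond. The two ends of the nitrile sulfide are C3 and S4, and the pairing with the alkene is C3 with C2 and S4 with C6.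

The product `C[C@@H:2]1[C:3](c2ccccc2F)=[N:7][S:4][C@@H:6]1C=O` holds a new five-membered ring of C2, C3, N7, S4 and C6, with the nitrogen-sulfur bond inside it, and it is neutral at every atom as drawn. C3 now bears the fluorophenyl group and a double bond to N7, while C2 and C6 are stereocentres that keep the methyl and aldehyde groups.

Counted from the separated molecules: electronic energies, gas phase, geometries from B3LYP-D3(BJ)/def2-SVP throughout. Between B3LYP/def2-SVP and B3LYP-D3(BJ)/def2-SVP this step's barrier moves by -10.3 kcal/mol: from 12.8 kcal/mol to 2.5 kcal/mol. The class's own record, 453 steps computed alike: a median move of -9.6 kcal/mol, eight of ten from -11.5 kcal/mol to -7.5 kcal/mol: this step lies inside that span. Add the class's median to a barrier at B3LYP/def2-SVP: in eight of ten or more of these steps the sum lay within 2.1 kcal/mol of the barrier at B3LYP-D3(BJ)/def2-SVP; on a next step of the class allow for as much. Tried on this step: 3.2 kcal/mol expected, 2.5 kcal/mol found at B3LYP-D3(BJ)/def2-SVP: off by 0.7 kcal/mol, inside the allowance.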